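`CCC(=O)[C@@]1(C)CC/[C:2](=[O+:5]/[O-:8])[CH2:3]C1`

The reactant is a six-membered carbon ring. One ring carbon, C2, carries a carbonyl oxide: O5 is doubly bonded to C2 and bears the formal positive charge, and O8, bonded to O5, bears the formal negative charge. Next to C2 stands the ring methylene C3, which holds H3. The ring carbon across from C2 is quaternary and bears a methyl group and a propanoyl group; neither group is bonded to C2, C3, O5 or O8. The reaction as drawn is `CCC(=O)[C@@]1(C)CC/[C:2](=[O+:5]/[O-:8])[CH2:3]C1>>CCC(=O)[C@@]1(C)CC[C:2]([O:5][OH:8])=[CH:3]C1`. The step drawn here, read from left to right, is a 1,4-shift of a hydrogen from the syn alkyl group of a carbonyl oxide to its end oxygen.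

H3 moves from C3 to O8: the H3-C3 bond breaks and the H3-O8 bond forms. In the same step C3-C2 rises to a double bond and C2-O5 drops to a single bond. The product is a ring alkene in which C2 carries a chain of O5, O8 and H3.

The drawing names the bonds that change and gives no energy. The saddle point of this step and the minima on both sides were optimised at B3LYP-D3(BJ)/def2-SVP; each other level is a single point on those geometries. How high is the barrier at the level of the geometries? What barrier does each other level give for this saddle point, and how far does each value lie from the one at the level of the geometries? What reaction energy belongs to each level?

Unless the sentence names something else, read every energy as electronic energy at B3LYP-D3(BJ)/def2-SVP in the gas phase and every barrier as measured from the minimum at the reactant end of the path. The optimised structures give a barrier of 14.4 kcal/mol at B3LYP-D3(BJ)/def2-SVP in the gas phase, in electronic energy, above the minimum at the reactant end of the path. The first single point yields a barrier of 17.2 kcal/mol at B3LYP/6-31G(d)//B3LYP-D3(BJ)/def2-SVP in the gas phase, in electronic energy, above the minimum at the reactant end of the path. Another functional on that basis set comes next, with a barrier of 15.9 kcal/mol at M06-2X/6-31G(d)//B3LYP-D3(BJ)/def2-SVP in the gas phase, in electronic energy, above the minimum at the reactant end of the path. The last single point uses a different functional and a different basis set and arrives at a barrier of 16.2 kcal/mol at ωB97X-D/def2-TZVP//B3LYP-D3(BJ)/def2-SVP in the gas phase, in electronic energy, above the minimum at the reactant end of the path.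

Now the reaction energies. The level of the geometries gives a -18.8 kcal/mol reaction energy at B3LYP-D3(BJ)/def2-SVP in the gas phase, in electronic energy, between the minima at the two ends of the path. The first single point yields a -15.5 kcal/mol reaction energy at B3LYP/6-31G(d)//B3LYP-D3(BJ)/def2-SVP in the gas phase, in electronic energy, between the minima at the two ends of the path. For the second, the calculation has a -21.0 kcal/mol reaction energy at M06-2X/6-31G(d)//B3LYP-D3(BJ)/def2-SVP in the gas phase, in electronic energy, between the minima at the two ends of the path. The third comes out with a -18.5 kcal/mol reaction energy at ωB97X-D/def2-TZVP//B3LYP-D3(BJ)/def2-SVP in the gas phase, in electronic energy, between the minima at the two ends of the path.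

The barriers return, in the same order of levels. From B3LYP-D3(BJ)/def2-SVP to B3LYP/6-31G(d)//B3LYP-D3(BJ)/def2-SVP the barrier, counted from the minimum at the reactant end of the path, rises by 2.8 kcal/mol; both barriers are in electronic energy in the gas phase. For the second single point, from B3LYP-D3(BJ)/def2-SVP to M06-2X/6-31G(d)//B3LYP-D3(BJ)/def2-SVP the barrier, counted from the minimum at the reactant end of the path, rises by 1.5 kcal/mol; both barriers are in electronic energy in the gas phase. For the third, from B3LYP-D3(BJ)/def2-SVP to ωB97X-D/def2-TZVP//B3LYP-D3(BJ)/def2-SVP the barrier, counted from the minimum at the reactant end of the path, rises by 1.8 kcal/mol; both barriers are in electronic energy in the gas phase.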